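`COC(=O)C[C:6]#[N+:3][N-:5]/[C:7](C)=[N:1]/C1CC1`

Read the left-hand structure from the ester end. A methyl ester group is joined through a methylene carbon to C6, and C6 carries a triple bond to N3, which bears the positive formal charge. N3 is bonded to N5, the atom with the negative formal charge, and N5 is bonded to C7. C7 bears a methyl group and a double bond to N1, and N1 bears a cyclopropyl ring. So the open chain of reacting atoms has C6 at one end and N1 at the other.

The reaction as drawn is `COC(=O)C[C:6]#[N+:3][N-:5]/[C:7](C)=[N:1]/C1CC1>>COC(=O)C[c:6]1[n:3][n:5][c:7](C)[n:1]1C1CC1`. As drawn, from left to right, this step is a ring closure of an N-imidoyl nitrile imine to a 4H-1,2,4-triazole.

On the right, C6-N1 is the new bond, and it closes the ring. The new ring has five members. One bond forms as drawn and none breaks. In a drawing of the ring with localised bonds, C6-N3 drops from a triple to a double bond, C7-N1 drops to a single bond and N5-C7 rises to a double bond. The side chain on C6, the methyl group on C7 and the cyclopropyl ring on N1 keep their places, and the formal charges on N3 and N5 are gone from the right-hand structure.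

Energies and bond orders now enter the account. Unless something else is named, an energy here is an electronic energy at B3LYP-D3(BJ)/def2-SVP in the gas phase and a barrier is counted from the minimum at the reactant end of the path. By bond order is meant the Wiberg bond order in the IAO basis. How far apart are C6 and N1 on the climb? 1% of the way along the stretch of the path in which the bonds change, the electronic energy at B3LYP-D3(BJ)/def2-SVP in the gas phase lies 3.4 kcal/mol above the minimum at the reactant end of the path; C6-N1 measures 2.62 Å (bond order 0.12).

Where does the transition state lie? 18% of the stretch of the path in which the bonds change lies before the transition state. Judged by how far the bond change has come at the transition state, 12% (under 40% early, over 60% late), the transition state is early; the per cent of the stretch says where it lies on the way, which is another measure. The path has a single stage.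

How high is that transition state? The calculation finds a barrier that comes to 3.9 kcal/mol in electronic energy above the minimum at the reactant end of the path at B3LYP-D3(BJ)/def2-SVP in the gas phase. Beside it stands a barrier that comes to 2.6 kcal/mol in electronic energy above the minimum at the reactant end of the path at ωB97M-V/def2-TZVP//B3LYP-D3(BJ)/def2-SVP in the gas phase.

Where does C6-N1 stand further along the stretch? 25% of the way along the stretch of the path in which the bonds change, the electronic energy at B3LYP-D3(BJ)/def2-SVP in the gas phase lies 3.8 kcal/mol above the minimum at the reactant end of the path; C6-N1 measures 2.37 Å (bond order 0.25). The point at 25% of that stretch is not the path's end: its energy stands 61.3 kcal/mol above the minimum at the product end of the path. The calculation gives a -57.5 kcal/mol reaction energy in electronic energy between the minima at the two ends of the path at B3LYP-D3(BJ)/def2-SVP in the gas phase.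

At what point of the stretch does C6-N1 reach the middle of its change? C6-N1 reaches half of its change at 58% of the stretch of the path in which the bonds change. On the same geometries the more reliable ωB97M-V/def2-TZVP gives this step a reaction energy of -66.7 kcal/mol.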